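Read the groups on the reacting atoms straight off the drawing: `C[C:6](c1ccoc1)=[O+:9][BH3-:3]>>C[C@H:6](c1ccoc1)[O:9][BH2:3]`. As drawn, from left to right, this step is a hydride shift from boron to carbon in the Lewis adduct of a borane and a carbonyl compound. What sits on the carbon? On the left, C6 carries a methyl group and a furan ring, joined through a ring carbon that has one carbon between it and the ring oxygen, and C6 is double-bonded to O9. And on the oxygen? O9 bears a formal positive charge and is bonded to B3, which bears a formal negative charge and three hydrogens, H3 among them. Which bonds change? The H3-C6 bond forms, the B3-H3 bond breaks, and C6-O9 drops to a single bond. What do you find on the right? C6 carries four different partners, the former H3, the methyl group, the furan ring and O9, and the drawing gives it a defined configuration. O9 links C6 to B3, B3 bears two hydrogens, and both O9 and B3 are neutral as drawn. The barriers told here are electronic energies, all at B3LYP-D3(BJ)/def2-SVP; the zero of every barrier is the reactant at its lowest located minimum; every structure stays as optimised in the gas phase; a solvent model changes the energy alone. The barrier of this step is 17.2 kcal/mol in the gas phase, 20.0 kcal/mol in a conductor-like polarizable continuum model of acetonitrile: a change of +2.8 kcal/mol. In the class as counted, 257 steps, the shift of the barrier has +2.8 kcal/mol as its median and +2.0 kcal/mol to +3.4 kcal/mol as the span of eight in ten; this step belongs to those counted and lies within that span. For a further step that belongs to this class, the barrier in the conductor-like model of acetonitrile is estimated as the one in the gas phase plus 2.8 kcal/mol; the margin on that is 0.8 kcal/mol (so far does the span reach from its median); the margin is on the shift alone, not on how true the continuum model is. For the step at hand, 17.2 kcal/mol plus 2.8 kcal/mol gives 20.0 kcal/mol, the very value computed in the conductor-like model of acetonitrile, to the tenth; with nothing added the gap would be 2.8 kcal/mol.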